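Look first at what all four paths share. You start from the diene `CO/[CH:5]=[CH:3]/[CH:7]=[CH2:1]` and the thioketone `C[C:4](C1CC1)=[S:9]`, and every path joins the two ends of the diene, C1 and C5, to the two atoms of the carbon-sulfur double bond, C4 and S9. Two bonds form in every case, and a six-membered ring closes with sulfur in it. C3-C7 rises to a double bond. C1-C7 drops to a single bond, C3-C5 drops to a single bond, and C4-S9 drops to a single bond.

So where do the paths part? One choice is which end of the diene takes sulfur. C5 carries the methoxy group, and C1 is a methylene end. Here is the orientation with S9 on C5 and C4 on C1, drawn for its endo path: `CO/[CH:5]=[CH:3]/[CH:7]=[CH2:1].C[C:4](C1CC1)=[S:9]>>CO[C@H:5]1[CH:3]=[CH:7][CH2:1][C@@:4](C)(C2CC2)[S:9]1`. Its exo partner leads to `CO[C@@H:5]1[CH:3]=[CH:7][CH2:1][C@@:4](C)(C2CC2)[S:9]1`. The other orientation joins S9 to C1 and C4 to C5, giving `CO[C@H:5]1[CH:3]=[CH:7][CH2:1][S:9][C@@:4]1(C)C1CC1` on the endo path and `CO[C@H:5]1[CH:3]=[CH:7][CH2:1][S:9][C@:4]1(C)C1CC1` on the exo path. Endo and exo are reckoned from the cyclopropyl group on C4.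

That leaves you with open questions. Does it matter which end takes sulfur? Does it matter whether the path is endo or exo? And what goes along with any gap between the barriers?

Take the transition states in turn. At each one the reacting atoms form a ring of six. Before we speak of progress, a word on the measures: the charges are IAO charges and the bond orders are of Wiberg's kind, in the IAO basis, at B3LYP-D3(BJ)/def2-SVP.

Start with the endo path that puts sulfur on C5. How far have its new bonds come? C1-C4 stands at 40% of its change in bond order at the transition state of the endo sulfur at more-substituted end path, and C5-S9 stands at 24% of its change in bond order. Which of the two has come further? At the transition state of the endo sulfur at more-substituted end path, C5-S9 is less advanced than C1-C4, and the transition state of the endo sulfur at more-substituted end path is early.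

Now go to the exo path that puts sulfur on C1. C5-C4 stands at 32% of its change in bond order at the transition state of the exo sulfur at less-substituted end path, while C1-S9 stands at 50% of its change in bond order. Again, which bond has come further? At the transition state of the exo sulfur at less-substituted end path, C1-S9 is further along than C5-C4, and the transition state of the exo sulfur at less-substituted end path is central.

The endo path with sulfur on C1 comes next. C5-C4 stands at 34% of its change in bond order at the transition state of the endo sulfur at less-substituted end path, and C1-S9 stands at 49% of its change in bond order. As for its place along the path, the transition state of the endo sulfur at less-substituted end path is central.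

That leaves the exo path with sulfur on C5. C1-C4 stands at 40% of its change in bond order at the transition state of the exo sulfur at more-substituted end path, and C5-S9 stands at 25% of its change in bond order. At the transition state of the exo sulfur at more-substituted end path, C1-C4 is further along than C5-S9, and the transition state of the exo sulfur at more-substituted end path is early.

How high are the barriers, then? You need a common zero for that, and here it is: what follows is electronic energy at ωB97M-V/def2-TZVP on geometries from B3LYP-D3(BJ)/def2-SVP in the gas phase, with each barrier counted from the separated molecules, wherever nothing else is named. Now the four heights, as the calculation has them: in rising order of the barrier in electronic energy above the separated molecules at ωB97M-V/def2-TZVP//B3LYP-D3(BJ)/def2-SVP in the gas phase: the exo sulfur at more-substituted end path, 13.5 kcal/mol, and the endo sulfur at more-substituted end path, 13.7 kcal/mol, about the same; the exo sulfur at less-substituted end path, 15.9 kcal/mol, and the endo sulfur at less-substituted end path, 16.1 kcal/mol, about the same.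

What about the two paths that put sulfur on C5? The barrier in electronic energy above the separated molecules at ωB97M-V/def2-TZVP//B3LYP-D3(BJ)/def2-SVP in the gas phase of the endo sulfur at more-substituted end path and that of the exo sulfur at more-substituted end path lie 0.2 kcal/mol apart, which counts as about the same. The exo sulfur at more-substituted end path and the endo sulfur at more-substituted end path lie too close to name a winner.

Now set the paths side by side at their transition states. What charge does C4 carry on each one? In rising order of the charge on C4 at the transition state: the exo sulfur at less-substituted end path, -0.11 e, and the endo sulfur at less-substituted end path, -0.10 e, about the same; the endo sulfur at more-substituted end path, -0.03 e, and the exo sulfur at more-substituted end path, -0.03 e, about the same. Does the charge on C4 go along with the barrier?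

Among the four paths, in every pair that differs in both, the lower barrier in electronic energy above the separated molecules at ωB97M-V/def2-TZVP//B3LYP-D3(BJ)/def2-SVP in the gas phase goes with the less negative charge on C4 at the transition state.

Next comes S9, the other atom of the old double bond. In rising order of the charge on S9 at the transition state: the endo sulfur at more-substituted end path, -0.22 e, and the exo sulfur at more-substituted end path, -0.22 e, about the same; the endo sulfur at less-substituted end path, -0.04 e, and the exo sulfur at less-substituted end path, -0.02 e, about the same. Does the charge on S9 go along with the barrier?

Among the four paths, in every pair that differs in both, the lower barrier in electronic energy above the separated molecules at ωB97M-V/def2-TZVP//B3LYP-D3(BJ)/def2-SVP in the gas phase goes with the more negative charge on S9 at the transition state.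

Now turn to the products. In rising order of the reaction energy in electronic energy between the separate, relaxed molecules of the two sides at ωB97M-V/def2-TZVP//B3LYP-D3(BJ)/def2-SVP in the gas phase: the endo sulfur at more-substituted end path, -32.3 kcal/mol, and the exo sulfur at more-substituted end path, -32.1 kcal/mol, about the same; the exo sulfur at less-substituted end path, -30.8 kcal/mol; the endo sulfur at less-substituted end path, -29.6 kcal/mol. Does the reaction energy go along with the barrier?

Among the four paths, in every pair that differs in both, the lower barrier in electronic energy above the separated molecules at ωB97M-V/def2-TZVP//B3LYP-D3(BJ)/def2-SVP in the gas phase goes with the lower reaction energy between the separate, relaxed molecules of the two sides.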